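`COc1ccc(/[C:7](=[N:1]\C)[N:2]=[N+:8]=[N-:6])cc1>>COc1ccc(-[c:7]2[n:1](C)[n:6][n:8][n:2]2)cc1`

`CC(C)(C)/[C:7](=[N:1]\C)[N:2]=[N+:8]=[N-:6]>>CC(C)(C)[c:7]1[n:1](C)[n:6][n:8][n:2]1`

The two reactions drawn here belong to one class: read from left to right, each is an azide-tetrazole ring closure.

Both the 4-methoxyphenyl member and the tert-butyl member share one reacting chain. C7 is double-bonded to N1, N1 bears a methyl group, and C7 also holds N2, the inner nitrogen of an azide group that runs on through N8 to the terminal N6. As drawn, N8 carries the formal positive charge and N6 the formal negative one. In both reactions, N1-N6 forms and closes the ring. That is the one bond drawn as forming, and none is drawn as breaking. Inside the ring, N1-C7 and N2-N8 drop to single bonds and C7-N2 rises to a double bond.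

The one change is the group on C7. The 4-methoxyphenyl member has a benzene ring there, attached directly to C7, with a methoxy group on the ring carbon opposite that attachment. The tert-butyl member has a quaternary carbon there, attached directly to C7 and bearing three methyl groups. Either group sits on C7, an atom that gains no bond and loses none, and C7 is next to N1, one end of the new bond.

Each product is a tetrazole: a five-membered ring of four nitrogens and one carbon. The methyl group stands on ring atom N1, the varied group on ring atom C7.

Both kinds of energy rest on the geometries computed at B3LYP-D3(BJ)/def2-SVP, and the harmonic frequencies are computed there too; the level and the medium stay the same throughout: B3LYP-D3(BJ)/def2-SVP, in the gas phase; for either member a barrier is the height above the reactant at its lowest located minimum; two barriers that lie 1.0 kcal/mol or less apart count as too close to call; for the free energies every molecule counts as an ideal gas at 1 atm and 298.15 K.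

The barriers in electronic energy are 12.8 kcal/mol for the 4-methoxyphenyl member and 11.7 kcal/mol for the tert-butyl member, a gap of 1.1 kcal/mol with the tert-butyl member as the lower.

In free energy one finds a barrier of 13.0 kcal/mol for the 4-methoxyphenyl member and of 11.9 kcal/mol for the tert-butyl member: the tert-butyl member has the lower barrier, by 1.1 kcal/mol.

The 4-methoxyphenyl member's barrier moves by +0.2 kcal/mol from electronic energy to free energy, the tert-butyl member's by +0.2 kcal/mol: taken as the tert-butyl member's barrier less the 4-methoxyphenyl member's, the gap is -1.1 kcal/mol before the change and after, the same to the tenth.

Across 442 counted pairs of 386 reactions in this class, 0.3 kcal/mol is the median size of a barrier's move and 0.1 kcal/mol that of a gap's; eight of ten gaps move by 0.3 kcal/mol or less; counted over the 85 pairs whose gap is called in electronic energy: the same order in free energy in 82, the other order in none, too close to call in 3; this pair is one of those counted.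

As for a further pair of this class, the gap in electronic energy stands for the gap in free energy, give or take 0.3 kcal/mol in eight cases of ten; a single barrier is another matter: its median move, 0.3 kcal/mol, is at least twice the gap's, 0.1 kcal/mol; these numbers are on the change of the kind of energy alone, not on how true the harmonic treatment is.

The gap of this pair moves by 0.0 kcal/mol, which lies within the 0.3 kcal/mol that covers eight cases of ten; and the order stands: the lower barrier is the tert-butyl member's in electronic energy and in free energy.

How often such an estimate holds was counted on some computed cases of the class; for further cases it may hold less often.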